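`C[C:3](N)=[O:7].N#[C:5][O:1]N`

Which bonds have to be made and broken between C3, O7, C5 and O1 in `C[C:3](N)=[O:7].N#[C:5][O:1]N>>C[C:3](N)([O:7][C:5]#N)[O:1]N`? The class of this step gathers steps that start from two molecules, drawn from a public data set and recomputed alike, in each of which, as here, two carbon-oxygen bonds form, a carbon-oxygen bond breaks and a carbon-oxygen double bond becomes a single bond. The class takes in which changing bonds share an atom and leaves out all else in a structure; in size the members go up to 10 non-hydrogen atoms.

What are the two molecules? Acetamide, `C[C:3](N)=[O:7]`, holds the carbon-oxygen double bond: its carbonyl carbon C3 bears a methyl group and an amino group and is doubly bonded to O7. The partner, `N#[C:5][O:1]N`, is built around O1, which bears an amino nitrogen and the cyano group, the latter through C5; C5 is triply bonded to its nitrogen.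

Which bonds are new? C3-O1 forms, joining the oxygen of the partner to the carbonyl carbon. O7-C5 forms, joining the carbonyl oxygen to the cyano carbon.

Which bonds give way? O1-C5 breaks, parting the cyano group from O1. C3-O7 drops to a single bond.

What do the reacting atoms form at the saddle point? There C3, O7, C5 and O1 form a ring of four atoms.

What is new in the product? In `C[C:3](N)([O:1]N)[O:7][C:5]#N`, C3 bears two oxygens, O7 and O1, besides its methyl and amino groups, four single bonds in all; O7 now bears the cyano group, and O1 bears C3 in place of C5.

The geometries come from B3LYP-D3(BJ)/def2-SVP; the barriers, electronic energies in the gas phase, count from the separated molecules. -4.9 kcal/mol: by so much this step's barrier moves from B3LYP/def2-SVP, 45.2 kcal/mol, to B3LYP-D3(BJ)/def2-SVP, 40.3 kcal/mol. The 102 steps of its class computed alike show -4.5 kcal/mol in the median for that change, eight of ten between -6.0 kcal/mol and -3.7 kcal/mol: this step lies inside that span. The barrier at B3LYP-D3(BJ)/def2-SVP of a next step computed alike is estimated by its barrier at B3LYP/def2-SVP with the class's median added, give or take 1.5 kcal/mol: in the class itself that held for eight of ten or more of the steps. On this step itself the barrier at B3LYP/def2-SVP lies 4.9 kcal/mol from the one at B3LYP-D3(BJ)/def2-SVP; the median added brings it to 40.7 kcal/mol, 0.4 kcal/mol away: within the allowance. The 102 steps counted include this step.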